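The forecaster could see the drawn structures, the list of bonds that change, the level of theory and the medium; no energy, length or bond order of the calculation was before it. The reactant is `CC(N)C(C)C[NH:2][CH2:6][OH:1]`. In it C6 bears the hydroxyl oxygen O1, the amine nitrogen N2 and the hydrogen H6, and N2 ties C6 to the alkyl chain, which carries a second amino group further out. The products are `[H]/[O+:1]=[C-:6]/[H]` and `CC(N)C(C)C[NH2:2]`. Set side by side, the drawings show three changes: N2-H6 forms, C6-H6 breaks, and C6-N2 breaks. The three reacting atoms C6, N2 and H6 make up a ring of three atoms at the transition state. In the small product C6 keeps only O1 and one hydrogen, and it is drawn with a formal negative charge beside a formal positive charge on O1. In the other product N2 is a primary amino group.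

The forecaster reasoned that making a divalent carbon from a saturated one should be very costly. It thought that the lone pair of the hydroxyl oxygen would ease this cost by donating to the carbon. Even so, the forecaster judged that the product side should lie high above the reactant, since two bonds at carbon would be given up for one new bond at nitrogen. The forecaster argued that the back reaction should need almost no activation, because the nitrogen would add readily to the divalent carbon. The forecaster concluded that the forward barrier should therefore stand only a little above the reaction energy. From this the forecaster inferred that the transition state would be late, with the bond from carbon to nitrogen expected to be stretched beyond a normal single bond and the bond from carbon to hydrogen expected to be substantially lengthened.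

The geometry of the saddle point comes next. The calculation gives N2-H6 at 1.30 Å and C6-H6 at 1.23 Å and C6-N2 at 2.19 Å at the transition state. For what follows, charges are IAO charges and bond orders are Wiberg bond orders in the IAO basis, at B3LYP-D3(BJ)/def2-SVP on the data set's geometries. At the saddle point the calculation finds N2-H6 with a bond order of 0.35 at the transition state, C6-H6 with a bond order of 0.58 and C6-N2 with a bond order of 0.63. The bond to oxygen is described by C6-O1 with a bond order of 1.23. On how far the changes have come: the three forming and breaking bonds have made 38% of their change in bond order on average. The spread among the three bonds is described by a synchronicity of 0.99 at the transition state. The charges that the calculation gives are -0.15 e on C6 at the transition state, 0.23 e on H6 and -0.50 e on N2.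

The question of height needs a convention: unless something else is named, an energy here is an electronic energy at B3LYP-D3/TZVP in the gas phase, and a barrier is counted from the reactant as the data set optimised it on its own. The RGD1 data set reports no path followed from this saddle point at a DFT level; it assigned the saddle point to this reaction with a trained classifier; the energies, at B3LYP-D3/TZVP, are the set's own, and the bond orders and charges are ours, at B3LYP-D3(BJ)/def2-SVP on the set's geometries. For the forward step the calculation gives an 80.5 kcal/mol barrier in electronic energy at B3LYP-D3/TZVP in the gas phase (above the reactant as the data set optimised it on its own). The two sides of the reaction are set apart by a reaction energy of 69.9 kcal/mol in electronic energy at B3LYP-D3/TZVP in the gas phase (between the molecules of the two sides, each as the data set optimised it on its own). For the back reaction the calculation gives a reverse barrier in electronic energy at B3LYP-D3/TZVP in the gas phase (above the separate products, each as the data set optimised it on its own) that comes to 10.6 kcal/mol. At this level and from that zero, the back reaction needs more activation than the forecaster expected, so the forward barrier stands further above the reaction energy than forecast.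

The verdicts come item by item. On the barrier: the blind forecast of 68.0 kcal/mol for the barrier in electronic energy at B3LYP-D3/TZVP in the gas phase (above the reactant as the data set optimised it on its own) lies 12.5 kcal/mol under the calculated value. On the bond from carbon to hydrogen: the blind forecast of 1.40 Å for C6-H6 at the transition state is 0.17 Å longer than the calculated value. On the bond from carbon to nitrogen: the forecast of 1.85 Å for C6-N2 is 0.34 Å shorter than the calculated value. On the position of the saddle point: the blind forecast that the transition state would be late does not hold: the saddle point is early.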